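A: The step as drawn is `c1ccc(-c2nn(-c3c(OC[CH:4]=[CH2:3])[c:7]cc(c3)Cl)c(n2)O)cc1>>[c:7]12c(OC[CH:4][CH2:3]1)c(-n1nc(nc1O)-c1ccccc1)cc(c2)Cl`. C7 is the aryl carbon that carries the unpaired electron. One ring neighbour of C7 bears the ether oxygen, and that oxygen is bonded to a methylene group, which carries C4. C3 is the terminal carbon of the double bond.

B: What else sits on that aryl ring?

A: The other neighbour of C7 carries a hydrogen, and the next ring carbon bears the chlorine. The five-membered nitrogen ring stands on the far side of the oxygen-bearing carbon.

B: Which carbon of the allyl group does C7 bond to, and which bonds change?

A: As drawn, C3-C7 forms and C3-C4 turns into a single bond. In the product, C4 bears the unpaired electron, and C3 and C4 both stand in the new ring.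

A: The drawing shows an attack of an aryl radical on an allyl group that closes a six-membered ring.

B: How far apart are C3 and C7 at the saddle, and how long is the double bond there?

A: The computed structure shows a C3-C7 distance of 2.33 Å at the saddle and C3-C4 measuring 1.34 Å in the transition structure. Beside these stands C3-C4 measuring 1.32 Å at the path's reactant end.

B: And the closed ring?

A: It has C3-C7 at 1.51 Å in the path's last minimum and C3-C4 measuring 1.49 Å at the path's product end.

B: How high does the barrier lie, and where does the step finish?

A: For the energies, barriers start from the minimum on the reactant side, as gas-phase free energy (1 atm, 298 K, low modes treated after Grimme). The geometries and energies were computed with OrbMol v2, which is a neural network potential. The step faces a barrier that comes to 4.1 kcal/mol. For the step as a whole, the computation gives a reaction energy that comes to -40.3 kcal/mol from one end of the path to the other. The barrier is that of a single initial conformer. The potential mimics ωB97M-V in def2-TZVPD.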